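Here is the problem we put on the board: `[H]/[N:3]=[N:9]/[C:2](N)([NH2:5])[NH:8]C>>C/[N:8]=[C:2](\N)[N:9]([NH2:3])[NH2:5]`. The level is B3LYP-D3/TZVP in the gas phase and the energies are given in electronic energy, unless something else is named; a barrier is counted from the reactant as the data set optimised it on its own. The energies are the RGD1 data set's own, at B3LYP-D3/TZVP; the set assigned the saddle point to this reaction with a trained classifier and reports no path followed from it at a DFT level; bond orders and charges are ours, at B3LYP-D3(BJ)/def2-SVP on the data set's geometries. How high is the barrier of this step, and what is its reaction energy?

We begin with what the drawing shows. In the reactant, C2 is a carbon with four nitrogen neighbours: an unlabelled amino group, the amino nitrogen N5, the methylamino nitrogen N8 that holds H8, and N9, which is doubly bonded to N3. In the product, C2 keeps only three of them. N5 now stands on N9, the former H8 now stands on N3, and N8 is drawn with a double bond to C2.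

So we can list the changes. N8-H8 breaks and N3-H8 forms; that is a hydrogen handed from one nitrogen to another. C2-N5 breaks and N9-N5 forms; that is an amino group shifted from carbon to the neighbouring nitrogen. C2-N8 rises to a double bond, and N9-N3 drops to a single bond. The reacting atoms form a ring of six atoms at the saddle point.

Before we look at any bond, one convention: by bond order is meant the Wiberg bond order in the IAO basis, by charge the IAO charge, at B3LYP-D3(BJ)/def2-SVP on the data set's geometries.

Now the questions. Where does the hydrogen sit at the saddle point, and what of the two heavy-atom bonds at N5? The geometry of the calculation shows lengths of 1.07 Å for N3-H8 and 2.12 Å for N9-N5 and 1.70 Å for N8-H8 and 1.78 Å for C2-N5 at the transition state. How far has the hydrogen come between its two nitrogens? On that, N8-H8 has made 81% of its change in bond order, and N3-H8 has made 77% of its change in bond order. And the amino shift? Here C2-N5 has made 49% of its change in bond order, and N9-N5 has made 34% of its change in bond order. How does the hydrogen transfer compare with the amino shift? At the transition state, C2-N5 is less advanced than N8-H8, and N3-H8 is further along than N9-N5 at the transition state.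

What of the two bonds that only change their order? The calculation gives a bond order of 1.43 for C2-N8 at the transition state and a bond order of 1.56 for N9-N3.

Where does the saddle point stand between the two sides? The calculation says that on average the four forming and breaking bonds stand at 60% of their change in bond order, and the saddle point is late.

How high is the climb, with four bonds made or unmade in one ring? The calculation gives a barrier of 52.9 kcal/mol in electronic energy at B3LYP-D3/TZVP in the gas phase (above the reactant as the data set optimised it on its own). And how do the two sides compare in energy? For that it gives a reaction energy of 3.8 kcal/mol in electronic energy at B3LYP-D3/TZVP in the gas phase (between the molecules of the two sides, each as the data set optimised it on its own). For the way back, the calculation gives a reverse barrier of 49.1 kcal/mol in electronic energy at B3LYP-D3/TZVP in the gas phase (above the product as the data set optimised it on its own).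

The answer: a barrier of 52.9 kcal/mol in electronic energy at B3LYP-D3/TZVP in the gas phase (above the reactant as the data set optimised it on its own); a reaction energy of 3.8 kcal/mol in electronic energy at B3LYP-D3/TZVP in the gas phase (between the molecules of the two sides, each as the data set optimised it on its own).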